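Bonds to make and break in `C[N+:3]([B-:7](F)(F)[CH2:9][C:4](c1cccc(C#N)c1)=[CH2:2])=[CH2:1]>>C[N:3]([B:7](F)F)[CH2:1][CH2:2][C:4](c1cccc(C#N)c1)=[CH2:9]`: C2-C1 forms, C9-B7 breaks. Reading the drawing: C1 is the methylene end on the formally positive N3, N3 carries the formally negative B7, B7 carries two fluorines and C9, and C9 is joined to C4, which is double-bonded to C2. Walking round gives C1, N3, B7, C9, C4, C2, and the new bond closes the loop. At the transition state the reacting atoms form a ring of six atoms, chair in both members. C4-C9 rises to a double bond. C2-C4 drops to a single bond. N3-C1 drops to a single bond. In the product, B7 keeps N3 and its two fluorines, and C9 is a methylene end on C4.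

The other member is `CC[C:4](=[CH2:2])[CH2:9][B-:7](F)(F)[N+:3](C)=[CH2:1]`. One change separates the pair: the 3-cyanophenyl member has that ring on C4, and the ethyl member has an ethyl group on C4. Everything else in the two drawings is identical. C4 is an end of neither C2-C1 nor C9-B7. It is bonded directly to C2 and to C9, so the group sits next to one end of each.

Open questions for these notes: what does the swap do to the barrier, what does each saddle point look like, and where does the step end?

Conventions for the energies: the level is ωB97M-V/def2-TZVP//B3LYP-D3(BJ)/def2-SVP in the gas phase, the energies are given in electronic energy and a barrier is counted from the reactant at its lowest located minimum, unless something else is named. On the barrier, going from the 3-cyanophenyl member to the ethyl member lowers the barrier in electronic energy above the reactant at its lowest located minimum at ωB97M-V/def2-TZVP//B3LYP-D3(BJ)/def2-SVP in the gas phase by 2.4 kcal/mol, from 8.9 kcal/mol to 6.5 kcal/mol.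

Now the two saddle points, bond by bond. A note on terms: by bond order is meant the Wiberg bond order in the IAO basis, at B3LYP-D3(BJ)/def2-SVP. C4 is bonded to C2, the carbon that takes up C1. The next bond to ask about is C2-C1, and then C9-B7, at the other neighbour of C4. How long is each one at the saddle point, and how far has it come? Side by side, the two members are about the same in the C2-C1 distance, the C9-B7 distance, the share of its change in bond order that C2-C1 has made and the share of its change in bond order that C9-B7 has made, all at the transition state.

Next, the forming and breaking bonds set against each other inside each member. At the transition state of the 3-cyanophenyl member, C9-B7 is less advanced than C2-C1. Now the other member: at the transition state of the ethyl member, C2-C1 is further along than C9-B7. And where on the path does the saddle point sit? The transition state is early in both members.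

Then the other end of the step, the product `C=C(CCN(C)B(F)F)c1cccc(C#N)c1` and its ethyl counterpart `C=C(CC)CCN(C)B(F)F`. The reaction energy in electronic energy between the reactant and the product, each at its lowest located minimum at ωB97M-V/def2-TZVP//B3LYP-D3(BJ)/def2-SVP in the gas phase for the 3-cyanophenyl member, -23.8 kcal/mol, and that for the ethyl member, -24.6 kcal/mol, are about the same.

One more comparison of the two barriers: the barrier in electronic energy above the reactant at its lowest located minimum at B3LYP-D3(BJ)/def2-SVP in the gas phase for the 3-cyanophenyl member, 4.7 kcal/mol, and that for the ethyl member, 3.7 kcal/mol, are about the same.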